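We start with what stays the same on both sides of the step: every bond, every ring and every substituent, with the end drawn exactly as the start. In each the step is the passage of two joined aromatic rings through one plane. All the numbers we write on this board come from a single source. A neural network potential named OrbMol v2 gave energies and geometries. Now we put up the structures, and at each axis we read the neighbours off the drawing.

We begin with `[c:4]12c(o[n:5][c:3]2-[c:1]2[c:7](F)c(cc[cH:8]2)F)c(c(c[cH:2]1)OCC(=O)O)Cl`, case A. Here C3 lies in a ring fused to a benzene ring, and that benzene ring carries a chlorine and an ether chain ending in a carboxylic acid, both well away from C3-C1. Around C3-C1 of case A, N5 is bare, C4 belongs to a fused ring, C8 bears a hydrogen and C7 bears a fluorine. In the flat form of case A C4 lines up with C8, and N5 with C7.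

Next we draw `n1ccc[c:11]2[c:10]([cH:9]ccc21)-[n:13]1[n:12]cc(C(N/C(N)=N\[H])=O)[c:15]1[CH2:14]OC`, case B. A quinoline hangs by its carbon C10 from N13 of a pyrazole, and the pyrazole also holds a carbonyl joined to a guanidine chain, while a methyl ether oxygen sits further out on its side group. Around N13-C10 of case B, C11 belongs to a fused ring, C9 bears a hydrogen, C15 bears a methylene carbon and N12 is bare. In the flat form of case B C15 lines up with C9, and N12 with C11.

Then we add `c1c(ccc(c1)Oc1ccccc1)[C@@H]1c2c([n:20][n:19](-[c:21]3[cH:24]ccc[c:23]3CCC)[c:17]2[NH:22]C(=O)[C@@H](S1)C)C`, case C. A benzene ring sits on N19 of a pyrazole, and that pyrazole is fused to a ring holding a sulfur and an amide, with H22 on the amide nitrogen attached to C17 and a phenoxyphenyl group further round. Next to the axis of case C, C23 bears a methylene carbon, C24 bears a hydrogen, C17 belongs to a fused ring and N20 is bare. In the flat form of case C C17 lines up with C24, and N20 with C23.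

How do the barriers of these molecules rank? Gas-phase electronic energy is meant, measured from the starting minimum. We find a saddle point 2.7 kcal/mol above the start for case A. Each barrier comes from one starting conformer only. The angle between the two ring planes of case A goes from about 45° in the form it leaves to 0° in the transition state and to about 45° in the form it reaches. At the transition state, where C4 of case A meets C8, H2···H8 is down to 1.90 Å. End minus start of case A is 0.0 kcal/mol, too little to call one the lower. The potential was trained to match ωB97M-V in def2-TZVPD. Moving along the board, we write down a barrier of 8.6 kcal/mol for case C. The angle between the two ring planes of case C moves from about 60° through 3° at the saddle point to about 60°. Where C17 of case C passes C24, H22···H24 closes to 2.06 Å in the transition structure. The end minus the start of case C comes to 0.4 kcal/mol, and the two count as level. One way over the top was located in each molecule, and others may exist. Our last entry is a saddle point 13.9 kcal/mol above the start for case B. At the saddle point the twist of one ring against the other of case B comes to 12°; it is about 65° in the form it leaves and about 60° in the form it reaches. At the transition state, where C15 of case B meets C9, H14···H9 is down to 1.77 Å. The end of case B lies at 0.1 kcal/mol against the start, which counts as level. Ranked by rising barrier: case A, case C, case B. We leave that order on the board beside the drawings, with the acid chain, the guanidine and the phenoxyphenyl group still in view. These molecules differ in more than the groups beside the axis.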